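Start with the drawing. The diene is `CO[C:9]1=[CH:4][CH:2]=[CH:1]C1`, a five-membered ring with one double bond joining C9 and C4 and another joining C2 and C1. A methoxy group sits on C9. C1, at the other end of the diene, carries one hydrogen, and so do C4 and C2. The fifth ring carbon is an unlabelled methylene that links C1 back to C9. The partner is `N#C[C:7](C#N)=[CH2:5]`: its double bond joins C7 and C5, C7 carries both cyano groups and C5 carries two hydrogens.

Now the fork. Two new carbon-carbon bonds form on either path, one at each end of the diene. The ortho path joins C9 to C7 and C1 to C5: `CO[C:9]1=[CH:4][CH:2]=[CH:1]C1.N#C[C:7](C#N)=[CH2:5]>>CO[C@@:9]12C[C@@H:1]([CH:2]=[CH:4]1)[CH2:5][C:7]2(C#N)C#N`. The meta path joins C9 to C5 and C1 to C7: `CO[C:9]1=[CH:4][CH:2]=[CH:1]C1.N#C[C:7](C#N)=[CH2:5]>>CO[C@@:9]12C[C@@H:1]([CH:2]=[CH:4]1)[C:7](C#N)(C#N)[CH2:5]2`. So on the ortho path the methoxy carbon ends up bonded to the carbon with the two cyano groups, and on the meta path it ends up bonded to the methylene carbon. The rest of the bookkeeping is shared. C4-C2 rises to a double bond, while C9-C4 and C2-C1 drop to single bonds, and the alkene bond C7-C5 drops to a single bond as well. On each path the reacting atoms form a ring of six atoms at the transition state.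

The forecaster reasoned that the methoxy oxygen would push electron density through the diene onto the far terminus C1. It reasoned that the two cyano groups would pull density away from C5 and leave that carbon the most electrophilic site. The forecaster thought that the interaction between C1 and C5 would dominate, and it pictured the charges on the ortho path as accommodated by the oxygen at C9 and by the cyano groups at C7. The forecaster argued that the meta path would put the nucleophilic terminus onto the less electrophilic carbon and would accommodate neither partial charge well. The forecaster expected that the ortho path would have the lower barrier, and it guessed a definite size for the gap.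

What follows is electronic energy at ωB97M-V/def2-TZVP on geometries from B3LYP-D3(BJ)/def2-SVP in the gas phase wherever nothing else is named, with each barrier counted from the separated molecules. The blind forecast that the ortho path would have the lower barrier holds: the barrier in electronic energy above the separated molecules at ωB97M-V/def2-TZVP//B3LYP-D3(BJ)/def2-SVP in the gas phase on the ortho path, 1.4 kcal/mol, is lower than that on the meta path, 8.8 kcal/mol. Now the gap itself. The blind forecast of 4.0 kcal/mol for the gap by which the ortho path would lie below the other, both barriers taken in electronic energy above the separated molecules at ωB97M-V/def2-TZVP//B3LYP-D3(BJ)/def2-SVP in the gas phase, came out 3.4 kcal/mol too small.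

Next I walk each path up to its transition state, ortho and then meta, watching the two forming bonds. For the ortho one these are C1-C5 and C9-C7; for the meta one they are C9-C5 and C1-C7. Keep the pairs straight when rereading: each alkene carbon changes partner from one path to the other. The bond orders are of Wiberg's kind, in the IAO basis, at B3LYP-D3(BJ)/def2-SVP.

The optimised ortho structure has 2.82 Å for C9-C7 and 2.05 Å for C1-C5 at the ortho transition state. In bond order, C1-C5 stands at 46% of its change in bond order, and C9-C7 stands at 10% of its change in bond order. C1-C5 is further along than C9-C7 at the ortho transition state.

Turning to the meta transition state, the calculation has 1.99 Å for C9-C5 and 2.47 Å for C1-C7 at the meta transition state. In bond order, C9-C5 stands at 51% of its change in bond order, and C1-C7 stands at 25% of its change in bond order. At the meta transition state, C1-C7 is less advanced than C9-C5.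

Where do these saddle points sit along their paths? The transition state is early in both paths.

Setting the two paths side by side, the ortho path is favoured over the meta path, of the paths computed. In numbers, the barrier in electronic energy above the separated molecules at ωB97M-V/def2-TZVP//B3LYP-D3(BJ)/def2-SVP in the gas phase of the meta path lies 7.4 kcal/mol above that of the ortho path.

What about the two products? The reaction energy in electronic energy between the separate, relaxed molecules of the two sides at ωB97M-V/def2-TZVP//B3LYP-D3(BJ)/def2-SVP in the gas phase on the ortho path, -28.6 kcal/mol, and that on the meta path, -28.8 kcal/mol, are about the same.

For a second reading of the same two barriers, the barrier in electronic energy above the separated molecules at B3LYP-D3(BJ)/def2-SVP in the gas phase on the meta path, 3.7 kcal/mol, is higher than that on the ortho path, -5.0 kcal/mol.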